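On seeing the structures, the forecaster thought of a three-atom unit adding across a carbon-carbon double bond. The drawn structures set the frame. Partner A is `[O-:2][N+:3]#[C:5]Cl`, which bears O2, N3 and C5, and partner B is `[CH2:8]=[C:7](CO)C(=O)OC`, which bears C7 and C8. In the product `COC(=O)[C@@:7]1(CO)[CH2:8][C:5](Cl)=[N:3][O:2]1` the atoms O2, N3, C5, C8 and C7 make up a five-membered ring. Two new bonds are needed for it: C5-C8 forms and O2-C7 forms. C8 is the methylene end of the alkene, and C7 carries the ester group and the hydroxymethyl group. C5 carries the chlorine.

The forecaster reasoned that the unsubstituted methylene carbon would be the more accessible end of the alkene for the chlorine-bearing carbon. It reasoned that the oxygen would close onto the substituted carbon, where it mistakenly thought developing positive character should be best stabilised; the ester there in fact withdraws electrons and makes the methylene carbon the electrophilic end of the alkene. Because the two new bonds join atoms of different electronic character, the forecaster expected the carbon-carbon contact to be the shorter one at the saddle point and the oxygen-carbon contact to be still long. For the barrier, the forecaster argued that additions of this kind should have a low intrinsic cost. It thought that the conjugated ester would speed the addition by lowering the acceptor orbital of the alkene, and that the chlorine would make the three-atom unit more electrophilic. The forecaster assumed that the double substitution at the ring-closing carbon would add something to the cost. With so little to pay, the transition state was expected to come early on the path, and both new contacts should then stand well above their final lengths.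

The geometry comes before the energy. At the saddle point the reacting atoms form a ring of five atoms, with the ester carbonyl group in the s-trans arrangement relative to the reacting carbon-carbon double bond. The optimised structure has C5-C8 measuring 2.25 Å at the transition state, against C5-C8 measuring 1.50 Å at the product end of the path. On this carbon-carbon distance, the blind forecast of 2.18 Å for C5-C8 at the transition state was 0.07 Å too short, which counts as a hit. The second contact appears as O2-C7 measuring 2.51 Å, and it ends as O2-C7 measuring 1.45 Å at the product end of the path. The blind forecast of 2.50 Å for O2-C7 at the transition state was 0.01 Å too short, which counts as a hit.

How the two contacts develop along the path is the next question; the path runs in one stage, and along the path C5-C8 changes before O2-C7.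

How high does the saddle point lie? For the energies, the level is ωB97M-V/def2-TZVP//B3LYP-D3(BJ)/def2-SVP in the gas phase and the energies are given in electronic energy, unless something else is named; a barrier is counted from the complex of the two partners. The calculation gives a barrier of 10.6 kcal/mol in electronic energy above the complex of the two partners at ωB97M-V/def2-TZVP//B3LYP-D3(BJ)/def2-SVP in the gas phase. As to the height of this climb, the blind forecast of 12.5 kcal/mol for the barrier in electronic energy above the complex of the two partners at ωB97M-V/def2-TZVP//B3LYP-D3(BJ)/def2-SVP in the gas phase was 1.9 kcal/mol too high, which counts as a hit. The ring closure as a whole comes with a reaction energy of -56.5 kcal/mol in electronic energy between the minima at the two ends of the path at ωB97M-V/def2-TZVP//B3LYP-D3(BJ)/def2-SVP in the gas phase.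

What remains is the position of the saddle point between the two ends of the path, which is read from the bond orders. Here the bond orders are of Wiberg's kind, in the IAO basis and the charges are IAO charges, at B3LYP-D3(BJ)/def2-SVP. In the computed structure, C5-C8 stands at 25% of its change in bond order at the transition state, and O2-C7 stands at 15% of its change in bond order. The alkene bond and the multiple bond of the three-atom unit appear as C8-C7 with a bond order of 1.64 and C5-N3 with a bond order of 2.07. By the same count, the two forming bonds have made 20% of their change in bond order on average. Regarding the place of the transition state on the path, the blind forecast that the transition state would be early holds: this is an early transition state.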